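`C[O:2][CH:8](C)/[CH:9]=[C:7](\C)N`

The ring in which the bonds change holds four atoms at the saddle point, O2, C8, C9 and C7, in the step `C[O:2][CH:8](C)/[CH:9]=[C:7](\C)N>>C[O:2][C:7](C)(N)/[CH:9]=[CH:8]/C`. The steps classed with this one are steps that start from one molecule, taken from two public data sets and computed anew; they share one pattern of bonds with it: a carbon-oxygen bond forms, a carbon-oxygen bond breaks, a carbon-carbon single bond becomes a double bond and a carbon-carbon double bond becomes a single bond. The class takes in which changing bonds share an atom and leaves out all else in a structure; in size the members go up to 10 non-hydrogen atoms. The reactant is a neutral open-chain molecule that holds an ether and an enamine. C8 is a saturated carbon: it bears the methoxy group through O2, a methyl group and one hydrogen, and its fourth bond goes to C9. C9 carries one hydrogen and is joined by a double bond to C7, which bears a methyl group and an amino group. Across that double bond the drawing places the methyl group of C7 on the same side as C8. In the step, C7-O2 forms and C8-O2 breaks, while C7-C9 drops to a single bond and C8-C9 rises to a double bond. O2 is the atom shared by the two carbon-oxygen bonds, and C9 the atom shared by the two carbon-carbon bonds. In the product, C7 is a saturated carbon bearing the methoxy group, the amino group, a methyl group and C9, and C8 bears a methyl group and one hydrogen on the new double bond, drawn trans, with C7 and that methyl group on opposite sides. The two barriers told here count from the minimum at the reactant end of the path; in this class one molecule passes through the saddle point; all at B3LYP-D3(BJ)/def2-SVP in the gas phase, the geometries and harmonic frequencies too. Vibrations keep half a quantum each even at absolute zero: the zero-point energy; its change on the way to the saddle point goes into the barrier. In electronic energy the barrier is 48.0 kcal/mol, with zero-point energy 45.0 kcal/mol: this step's correction comes to -3.0 kcal/mol. Four in five of 284 counted steps of the class show a correction from -3.2 kcal/mol to -1.6 kcal/mol, median -2.5 kcal/mol; this step's correction lies inside that range. For a further step of the class: its electronic barrier less 2.5 kcal/mol, margin 0.9 kcal/mol: enough in at least four of five counted steps. For this step the median correction gives 45.5 kcal/mol, the computed barrier 45.0 kcal/mol: a gap of 0.5 kcal/mol, inside the margin.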